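`Clc1c([c:6](ccc1)[NH:4][C:1](=[O:3])[c:5]1[cH:2]nn2ccccc21)Cl`

Look first at C1-N4, the bond joining the amide carbon to its nitrogen, for that is the bond that turns here. This is the whole molecule: `Clc1c([c:6](ccc1)[NH:4][C:1](=[O:3])[c:5]1[cH:2]nn2ccccc21)Cl`. The step is a turn about the carbon-nitrogen bond of an N-aryl amide. At the carbon end of that bond, C1 carries O3 as its carbonyl oxygen and, through C1-C5, a fused pair of rings: a five-membered ring and a six-membered ring that share a nitrogen. C5 belongs to the five-membered ring, with C2 on one side of it and the fusion carbon on the other. At the nitrogen end, N4 carries H4 and, through N4-C6, a benzene ring. That ring has chlorine on the carbon beside C6 and again on the next carbon along, which leaves the other flank of C6 open. The source of both energies and geometries is OrbMol v2 (a neural network potential).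

The drawing leaves plenty open, and I put it to you as questions. Which of C6 and H4 faces O3 at each end of the step? By what path do they swap, and how far round does each go? Does C1-N4 stretch on the way over the top? Does N4 stay flat or fold? Does the carbonyl bond respond at all? Do the two ring groups sit still while the amide turns? How high is the pass, and how do the two ends compare?

C6 and H4 trade places: C6 is on the side of O3 in the form it leaves, H4 in the form it reaches. The torsion O3-C1-N4-H4 moves from about 155° through 48° at the saddle to about 5°. In the form it leaves the torsion O3-C1-N4-C6 is about 0°, at the transition state -80°, in the form it reaches about -165°. At the saddle point both groups on N4 lean toward O3, one on each face of the carbonyl plane. C1-N4 goes from 1.39 Å in the form it leaves to 1.46 Å in the transition state and to 1.38 Å in the form it reaches. The sum of the three bond angles at N4 is 354° in the form it leaves, about 340° at the transition state and 360° in the form it reaches. N4-C6 turns as well on the way, and the group joined through C1-C5 turns as well. At the saddle point the tilt about C1-C5, counted from flat, comes to about 0°; it is about 20° in the form it leaves and about 30° in the form it reaches. The potential was trained to match ωB97M-V in def2-TZVPD. C1-O3 stands at 1.21 Å in the transition structure, against 1.21 Å in the form it leaves and 1.22 Å in the form it reaches.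

Now the energies. Counting starts at the starting minimum, in gas-phase electronic energy. The step climbs over a 10.0 kcal/mol barrier. One starting conformer underlies the barrier. The step ends 1.0 kcal/mol above its start, which leaves a barrier of 9.0 kcal/mol for the way back. Just one of the two paths over the top was computed.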